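What can be read off the drawing before any energy is asked for? The azide `C=CC[N:7]=[N+:1]=[N-:9]` carries an allyl group on N7, with N1 in the middle and N9 at the free end. The alkene `[CH2:3]=[C:8](C)CC` has a bare methylene end, C3, and a carbon C8 that bears a methyl and an ethyl group. In the product `C=CC[N:7]1[CH2:3][C@@:8](C)(CC)[N:9]=[N:1]1` the bond N7-C3 forms and the bond N9-C8 forms, while C3-C8 and N7-N1 each drop to a single bond. At the saddle point the reacting atoms make a ring of five.

How high would one place the climb from the structures alone? The forecaster reasoned that neither the allyl azide nor the alkyl-substituted alkene has a group that helps the pairing along. It thought that the frontier orbitals of the two partners lie apart in both directions, so the barrier should exceed that of activated partners. The two alkyl groups on the substituted alkene carbon were expected to add something to the climb. For the reaction energy, the forecaster argued that two pi bonds are traded for two sigma bonds, which should release energy. It expected the weak nitrogen-nitrogen bonds of the ring and the quaternary carbon to take part of that release back.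

What has to be fixed before a number means anything? The convention comes next: unless something else is named, an energy here is an electronic energy at ωB97M-V/def2-TZVP on geometries from B3LYP-D3(BJ)/def2-SVP in the gas phase, and a barrier is counted from the separated molecules. With that settled, the saddle point stands as a 21.8 kcal/mol barrier in electronic energy above the separated molecules at ωB97M-V/def2-TZVP//B3LYP-D3(BJ)/def2-SVP in the gas phase. The blind forecast of 25.0 kcal/mol for the barrier in electronic energy above the separated molecules at ωB97M-V/def2-TZVP//B3LYP-D3(BJ)/def2-SVP in the gas phase was 3.2 kcal/mol too high. The products' side enters as a reaction energy in electronic energy between the separate, relaxed molecules of the two sides at ωB97M-V/def2-TZVP//B3LYP-D3(BJ)/def2-SVP in the gas phase that comes to -32.4 kcal/mol. On this second quantity, the blind forecast of -24.0 kcal/mol for the reaction energy in electronic energy between the separate, relaxed molecules of the two sides at ωB97M-V/def2-TZVP//B3LYP-D3(BJ)/def2-SVP in the gas phase was 8.4 kcal/mol too high.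

Is that one saddle point tied to one number? On the same geometries, with the saddle point and the minima on both sides kept as optimised at B3LYP-D3(BJ)/def2-SVP, the barrier in electronic energy above the separated molecules in the gas phase comes to 14.9 kcal/mol at B3LYP-D3(BJ)/def2-SVP, 24.2 kcal/mol at M06-2X/def2-TZVP, 14.9 kcal/mol at PBE0-D3(BJ)/def2-SVP, 18.9 kcal/mol at ωB97X-D/def2-SVP and 21.8 kcal/mol at ωB97M-V/def2-TZVP. Against the level of the geometry itself, going from B3LYP-D3(BJ)/def2-SVP to M06-2X/def2-TZVP//B3LYP-D3(BJ)/def2-SVP, in electronic energy in the gas phase, raises the barrier, counted from the separated molecules, by 9.3 kcal/mol. A second comparison: going from B3LYP-D3(BJ)/def2-SVP to ωB97X-D/def2-SVP//B3LYP-D3(BJ)/def2-SVP, in electronic energy in the gas phase, raises the barrier, counted from the separated molecules, by 4.1 kcal/mol. For the third functional, going from B3LYP-D3(BJ)/def2-SVP to PBE0-D3(BJ)/def2-SVP//B3LYP-D3(BJ)/def2-SVP, in electronic energy in the gas phase, moves the barrier, counted from the separated molecules, by 0.0 kcal/mol, which counts as about the same.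

What does a surrounding medium do to the climb? For the polar medium, going from the gas phase to a conductor-like polarizable continuum model of acetonitrile at B3LYP-D3(BJ)/def2-SVP, in electronic energy, raises the barrier, counted from the separated molecules, by 1.2 kcal/mol. With the other model of that solvent, going from the gas phase to the SMD (solvation model based on density) continuum model of acetonitrile at B3LYP-D3(BJ)/def2-SVP, in electronic energy, moves the barrier, counted from the separated molecules, by 0.2 kcal/mol, which counts as about the same. For the aromatic solvent, going from the gas phase to a conductor-like polarizable continuum model of toluene at B3LYP-D3(BJ)/def2-SVP, in electronic energy, moves the barrier, counted from the separated molecules, by 0.7 kcal/mol, which counts as about the same. Finally, going from the gas phase to the SMD (solvation model based on density) continuum model of toluene at B3LYP-D3(BJ)/def2-SVP, in electronic energy, moves the barrier, counted from the separated molecules, by 0.6 kcal/mol, which counts as about the same.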